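Faced with `C(O)(c1c[n:7]c2c(cccc2c1O)C(O)=O)=O.C[CH2:8][Br:5]>>c1cc2c(O)c(c[n+:7]([CH2:8]C)c2c(c1)C(O)=O)C(=O)O.[Br-:5]`, the forecaster thought that two neutral partners would become a separated pair of charges. As drawn, the step is an SN2 attack on an alkyl halide by a pyridine-type ring nitrogen. Only the partners themselves should stabilise that charge, and the forecaster reasoned that the barrier would be high. It reasoned that the extra methyl group on C8 would add some hindrance. The acid group on the ring should weaken the lone pair of N7, and the fused benzene ring should add little help. The forecaster assumed that the acid group beside N7 would attract N7 in the reactants, and that giving up this attraction would cost energy. The forecaster judged that this group could twist toward the departing bromide and that this help would offset only part of the penalty. The forecaster concluded that the penalties would outweigh the help. A poor nucleophile in the gas phase should favour a late geometry. The forecaster expected C8-Br5 to be stretched past its normal length and N7-C8 to be developed but longer than in the product.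

Behind energies and coordinates stands a neural network potential named OrbMol v2. Values are gas-phase free energy (298 K, 1 atm, low modes after Grimme), counted from the complex of both partners, except where stated. How high, then, is the step? The calculation returns a barrier of 40.8 kcal/mol, and the blind forecast of 33.0 kcal/mol for the barrier came out 7.8 kcal/mol too low. A single initial conformer underlies the barrier.

The next question is the look of the transition state. N7-C8 forms and C8-Br5 breaks, and both bonds share C8. In the product N7 carries a formal positive charge and bromide stands apart as an anion. GFN2-xTB supplied the Wiberg bond orders and the charges. The computed structure has N7-C8 with a bond order of 0.50 in the transition structure and C8-Br5 with a bond order of 0.35.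

Distances come next, taken one bond at a time. N7 and C8 are not bonded in the reactants. For the bond that forms, the reference is N7-C8 measuring 1.50 Å at the product end. Against this, the computed geometry has N7-C8 measuring 1.88 Å at the saddle, and the guess of 2.03 Å for N7-C8 came out 0.15 Å too long. For the carbon-bromine bond, the reference is C8-Br5 measuring 1.95 Å at the reactant end of the path. The computed geometry gives C8-Br5 measuring 2.64 Å at the saddle, and the forecast of 2.58 Å for C8-Br5 proved 0.06 Å too short. The potential mimics ωB97M-V with def2-TZVPD.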